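`C/[CH:4]=[CH:5]/[CH2:7][O:9]/[CH:1]=[CH:6]\c1ccccn1`

Let us start with what stays put. Both reactions run on the same six atoms in the same chain: C4 carries a methyl group and a double bond to C5, C5 is joined to the methylene carbon C7, C7 to O9, O9 to C1, and C1 has a double bond to C6. On the board, C6 and C4 are the two ends of that chain. In both reactions C6-C4 forms and O9-C7 breaks. C1-O9 rises to a double bond, and so does C7-C5, while C6-C1 and C5-C4 each drop to a single bond.

What differs is one group. The 2-pyridyl member is `C/[CH:4]=[CH:5]/[CH2:7][O:9]/[CH:1]=[CH:6]\c1ccccn1`, and the cyclopropyl member is `C/[CH:4]=[CH:5]/[CH2:7][O:9]/[CH:1]=[CH:6]\C1CC1`. The group stands on C6, an atom that gains a bond in this step, so the change sits directly on the reacting chain. What does it do to the barrier? Does it touch the new bond at C6 alone, or does it also reach the bond that breaks at the far side of the chain? Do the two bonds move evenly in each member?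

We need energies now, and a convention for them: the level is ωB97M-V/def2-TZVP//B3LYP-D3(BJ)/def2-SVP in the gas phase and the energies are given in electronic energy, unless something else is named; a barrier is counted from the reactant at its lowest located minimum. With that in place, we compare the two groups: from the cyclopropyl member to the 2-pyridyl member the barrier in electronic energy above the reactant at its lowest located minimum at ωB97M-V/def2-TZVP//B3LYP-D3(BJ)/def2-SVP in the gas phase goes down by 3.0 kcal/mol, from 36.0 kcal/mol to 33.0 kcal/mol.

Now we look at each transition state, where the reacting atoms form a ring of six atoms, a boat in both members. For what comes next, by bond order is meant the Wiberg bond order in the IAO basis, at B3LYP-D3(BJ)/def2-SVP.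

The group stands on C6. The next bond to ask about is C6-C4. How long is it at each saddle point? C6-C4 at the transition state of the 2-pyridyl member, 2.57 Å, is longer than that bond at the transition state of the cyclopropyl member, 2.53 Å. Then we cross the ring. How long is O9-C7, the bond that breaks? O9-C7 at the transition state of the cyclopropyl member, 2.09 Å, is shorter than that bond at the transition state of the 2-pyridyl member, 2.13 Å.

Which of these two bonds has come further within each member? O9-C7 is further along than C6-C4 at the transition state of the 2-pyridyl member, and at the transition state of the cyclopropyl member, C6-C4 is less advanced than O9-C7. How far have the two bonds come on average? The mean share of their change in bond order that the two forming and breaking bonds have made at the transition state of the cyclopropyl member, 46%, and that at the transition state of the 2-pyridyl member, 46%, are about the same. How evenly do they move? The synchronicity at the transition state of the cyclopropyl member, 0.56, is larger than that at the transition state of the 2-pyridyl member, 0.50. Where on the path does each saddle point stand? The transition state is central in both members.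

Where does the step end? The reaction energy in electronic energy between the separate, relaxed molecules of the two sides at ωB97M-V/def2-TZVP//B3LYP-D3(BJ)/def2-SVP in the gas phase for the cyclopropyl member, -15.5 kcal/mol, and that for the 2-pyridyl member, -15.1 kcal/mol, are about the same.

We end on the two barriers again: the barrier in electronic energy above the reactant at its lowest located minimum at B3LYP-D3(BJ)/def2-SVP in the gas phase for the cyclopropyl member, 29.0 kcal/mol, is higher than that for the 2-pyridyl member, 26.0 kcal/mol.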